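`[O:9]=[CH2:1].CO/[C:6](=[N:2]/[H])[CH3:3]`

Let us draw the ring on the board: at the saddle point the reacting atoms C1, C3, C6, N2, H2 and O9 close a ring of six atoms, and every bond that changes lies on it. The two molecules that meet are `[O:9]=[CH2:1]` and `CO/[C:6](=[N:2]/[H])[CH3:3]`. We walk round the ring. The methyl carbon C3 hangs on C6, and C3-C6 breaks. The same methyl carbon goes over to the carbonyl carbon, where C1-C3 forms. On the other side of the ring, N2 carries H2, and H2-N2 breaks. The carbonyl oxygen takes up that hydrogen, and O9-H2 forms. What is left behind is read off the drawing as well: C6-N2 rises from a double bond to a triple bond, and C1-O9 drops to a single bond. So we end with `COC#N` and `CCO`.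

Two bonds form and two break in the same step, one of them a bond between two carbon atoms. How high is the saddle point for such an exchange? And how does the number depend on the level at which we ask? Before we write any energy on the board we fix our convention: energies are given in electronic energy at B3LYP-D3(BJ)/def2-SVP in the gas phase, unless something else is named, and a barrier is counted from the separated molecules. That level is also the one at which the saddle point and the minima on both sides were optimised; the other levels are single points on those structures.

For the climb itself, the geometry's own level gives a barrier of 73.6 kcal/mol in electronic energy above the separated molecules at B3LYP-D3(BJ)/def2-SVP in the gas phase. Across the whole step the same level yields a reaction energy of 14.3 kcal/mol in electronic energy between the separate, relaxed molecules of the two sides at B3LYP-D3(BJ)/def2-SVP in the gas phase.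

Now we take the neighbouring level by name, where we find a barrier of 77.5 kcal/mol in electronic energy above the separated molecules at B3LYP/def2-SVP//B3LYP-D3(BJ)/def2-SVP in the gas phase. As for the shift, set against B3LYP-D3(BJ)/def2-SVP, B3LYP/def2-SVP//B3LYP-D3(BJ)/def2-SVP raises the barrier, counted from the separated molecules, by 3.9 kcal/mol, both in electronic energy in the gas phase. For the two sides of the step we get a reaction energy of 13.3 kcal/mol in electronic energy between the separate, relaxed molecules of the two sides at B3LYP/def2-SVP//B3LYP-D3(BJ)/def2-SVP in the gas phase.

What does the remaining level on our list say of this saddle point? Here the computed value is a barrier of 80.1 kcal/mol in electronic energy above the separated molecules at ωB97M-V/def2-TZVP//B3LYP-D3(BJ)/def2-SVP in the gas phase. From reactants to products we note a reaction energy of 12.3 kcal/mol in electronic energy between the separate, relaxed molecules of the two sides at ωB97M-V/def2-TZVP//B3LYP-D3(BJ)/def2-SVP in the gas phase. And for the last line on the board, set against B3LYP-D3(BJ)/def2-SVP, ωB97M-V/def2-TZVP//B3LYP-D3(BJ)/def2-SVP raises the barrier, counted from the separated molecules, by 6.5 kcal/mol, both in electronic energy in the gas phase.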